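The problem as it is set: the reaction is `[H]/N=[CH:7]\[C@H:1](O)[C@@H:8](N)[OH:4]>>N/[CH:8]=[CH:1]/O.[H]/N=[CH:7]\[OH:4]`, in which one molecule gives two. How high is the barrier, and which of the bonds C7-O4 and C1-C7 is further along at the transition state? The convention is this: what follows is electronic energy at B3LYP-D3/TZVP in the gas phase wherever nothing else is named, with each barrier counted from the reactant as the data set optimised it on its own. The energies are the RGD1 data set's own, at B3LYP-D3/TZVP; the set assigned the saddle point to this reaction with a trained classifier and reports no path followed from it at a DFT level; bond orders and charges are ours, at B3LYP-D3(BJ)/def2-SVP on the data set's geometries.

What has to be known before anything else is which bonds change. In the reactant `[H]/N=[CH:7]\[C@H:1](O)[C@@H:8](N)[OH:4]`, C1 is bonded to both C7 and C8, and the hydroxyl oxygen O4 stands on C8. In the products, O4 stands on C7, and C1 and C8 are joined by a double bond. C7-O4 forms. C1-C7 breaks. C8-O4 breaks. C8-C1 rises to a double bond. The four reacting atoms, C1, C7, O4 and C8, form a ring of four atoms in the transition state.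

What would one guess from the structures alone? The forecaster reasoned that a four-membered ring of reacting atoms should be poorly matched in orbital terms, and that the barrier should therefore be high. The forecaster thought that the imine nitrogen would make C7 open to attack by the oxygen, and that the amino group on C8 would support positive character growing there. It reasoned that these helpers should bring the cost down somewhat. The forecaster argued that both breaking bonds would have to be stretched a good deal. It expected the carbon-carbon bond to be the more stretched of the two, since enol conjugation would pay for its scission.

How high, then, is the climb? The calculation gives a barrier of 62.1 kcal/mol in electronic energy at B3LYP-D3/TZVP in the gas phase (above the reactant as the data set optimised it on its own). On the height, the blind forecast of 48.0 kcal/mol for the barrier in electronic energy at B3LYP-D3/TZVP in the gas phase (above the reactant as the data set optimised it on its own) came out 14.1 kcal/mol too low. What do the two sides weigh against each other? The calculation gives a reaction energy of 21.5 kcal/mol in electronic energy at B3LYP-D3/TZVP in the gas phase (between the molecules of the two sides, each as the data set optimised it on its own). For the way back it gives a reverse barrier of 40.5 kcal/mol in electronic energy at B3LYP-D3/TZVP in the gas phase (above the separate products, each as the data set optimised it on its own).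

How long are the three bonds at the saddle point? The calculated geometry shows 1.95 Å for C7-O4 and 1.62 Å for C1-C7 and 2.46 Å for C8-O4 at the transition state. For the carbon-carbon bond, the forecast of 2.05 Å for C1-C7 came out 0.43 Å too long. For the breaking carbon-oxygen bond, the forecast of 1.95 Å for C8-O4 came out 0.51 Å too short.

A length alone says nothing about how much bonding is left, and a second measure has to be brought in: bond orders are Wiberg bond orders in the IAO basis and charges are IAO charges, at B3LYP-D3(BJ)/def2-SVP on the data set's geometries. By that measure the bond order of C1-C7 at the transition state, 0.79, is larger than that of C8-O4, 0.12. The new bond shows a bond order of 0.39 for C7-O4 at the transition state. On how much of its change each has made: C8-O4 has made 88% of its change in bond order, C7-O4 has made 35% of its change in bond order, and C1-C7 has made 18% of its change in bond order. Where does the oxygen stand electronically, held so weakly by either carbon? The calculation gives a charge of -0.80 e on O4, beside a charge of 0.14 e on C8 and a charge of 0.12 e on C7. On the comparison that was asked for: at the transition state, C1-C7 is less advanced than C7-O4.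

In short: a barrier of 62.1 kcal/mol in electronic energy at B3LYP-D3/TZVP in the gas phase (above the reactant as the data set optimised it on its own); C7-O4 further along than C1-C7 at the transition state.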